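I start with the two molecules as drawn. `F/[CH:9]=[CH:7]/[CH:3]=[CH2:4]` carries a fluorine on C9. C7 stands next to C9, C3 comes next along the chain, and C4 is a bare methylene end. `COC(=O)C[CH:6]=[O:5]` carries its ester-bearing side chain on C6, and O5 has no substituent of its own.

So I have a diene and a carbonyl group. Two new bonds must form, and the reacting atoms form a ring of six atoms. I see two ways to pair the ends. C4 can bond to C6 while C9 bonds to O5. That is the meta sense, and `F/[CH:9]=[CH:7]/[CH:3]=[CH2:4].COC(=O)C[CH:6]=[O:5]>>COC(=O)C[C@H:6]1[CH2:4][CH:3]=[CH:7][C@H:9](F)[O:5]1` draws it for the exo meta path. Or C9 can bond to C6 while C4 bonds to O5. That is the ortho sense, and `F/[CH:9]=[CH:7]/[CH:3]=[CH2:4].COC(=O)C[CH:6]=[O:5]>>COC(=O)C[C@H:6]1[C@@H:9](F)[CH:7]=[CH:3][CH2:4][O:5]1` draws it for the endo ortho path. Each sense has an endo path and an exo path, with the same bonds and a different name. In all four, C3-C7 rises to a double bond. C4-C3 and C7-C9 drop to a single bond, and C6-O5 drops to a single bond too.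

Which pairing comes with which barrier? I can only say what was reasoned from the structures.

The forecaster reasoned that the fluorine on C9 should decide the sense of addition. The forecaster reasoned that fluorine would act as a weak pi donor and would make C4 the carbon most ready to attack C6. The forecaster expected that O5 would then close onto C9 and that a carbon bearing both fluorine and ring oxygen would be strongly stabilised. The forecaster argued that the ortho pairing would bring the side chain and the fluorine together and would pair the orbitals poorly. The forecaster judged that both meta paths would lie below both ortho paths. The forecaster expected that endo meta would lie below exo meta because the ester group over the diene would gain a bit of contact. The forecaster reasoned that exo ortho would lie below endo ortho because the exo arrangement would keep the side chain away from diene and fluorine.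

Here the level is ωB97M-V/def2-TZVP//B3LYP-D3(BJ)/def2-SVP in the gas phase, energies are told in electronic energy and a barrier is measured from the separated molecules, save where something else is named. The blind forecast that the barriers would rise in the order the endo meta path, the exo meta path, the exo ortho path and the endo ortho path holds as far as the calculation tells them apart: in rising order of the barrier in electronic energy above the separated molecules at ωB97M-V/def2-TZVP//B3LYP-D3(BJ)/def2-SVP in the gas phase: the endo meta path, 19.7 kcal/mol, and the exo meta path, 19.8 kcal/mol, about the same; the exo ortho path, 23.6 kcal/mol, and the endo ortho path, 24.1 kcal/mol, about the same.

I stay with the two meta paths for a moment. The barrier in electronic energy above the separated molecules at ωB97M-V/def2-TZVP//B3LYP-D3(BJ)/def2-SVP in the gas phase of the exo meta path and that of the endo meta path lie 0.1 kcal/mol apart, which counts as about the same. I commit to that and go on: the endo meta path and the exo meta path lie too close to name a winner.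

Now I walk to the transition states, one path at a time. The bond orders are of Wiberg's kind, in the IAO basis, at B3LYP-D3(BJ)/def2-SVP.

I take the exo meta path. Its saddle point has C4-C6 at 2.05 Å and C9-O5 at 2.06 Å at the transition state of the exo meta path. On average the two forming bonds stand at 38% of their change in bond order. At the transition state of the exo meta path, C9-O5 is less advanced than C4-C6. The transition state of the exo meta path is early.

Next comes the endo ortho path, with its own pair of bonds. The optimised structure has C9-C6 at 2.02 Å and C4-O5 at 2.03 Å at the transition state of the endo ortho path. On average the two forming bonds stand at 43% of their change in bond order. The transition state of the endo ortho path is central.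

Back to the meta sense, on the endo meta path. I find C4-C6 at 2.03 Å and C9-O5 at 2.05 Å at the transition state of the endo meta path. On average the two forming bonds stand at 39% of their change in bond order. At the transition state of the endo meta path, C9-O5 is less advanced than C4-C6. The transition state of the endo meta path is early.

That leaves the exo ortho path. Here I read C9-C6 at 2.04 Å and C4-O5 at 2.03 Å at the transition state of the exo ortho path. On average the two forming bonds stand at 41% of their change in bond order. The transition state of the exo ortho path is central.

How evenly do the two forming bonds share the work on each path? In rising order of the synchronicity at the transition state: the endo meta path, 0.78, and the exo meta path, 0.78, about the same; the exo ortho path, 0.88, and the endo ortho path, 0.89, about the same.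

Now the reaction energies. In rising order of the reaction energy in electronic energy between the separate, relaxed molecules of the two sides at ωB97M-V/def2-TZVP//B3LYP-D3(BJ)/def2-SVP in the gas phase: the exo meta path, -38.6 kcal/mol; the endo meta path, -37.5 kcal/mol; the exo ortho path, -29.4 kcal/mol, and the endo ortho path, -29.1 kcal/mol, about the same.

Does the reaction energy go along with the barrier here?

Among the four paths, in every pair that differs in both, the lower barrier in electronic energy above the separated molecules at ωB97M-V/def2-TZVP//B3LYP-D3(BJ)/def2-SVP in the gas phase goes with the lower reaction energy between the separate, relaxed molecules of the two sides.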